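`C/[N:1]=[C:4](\C)[O:5][c:6]1ccccc1>>C[N:1]([C:4](C)=[O:5])[c:6]1ccccc1`

`C/[N:1]=[C:4](\C)[O:5][c:6]1ccc(-c2ncco2)cc1>>C[N:1]([C:4](C)=[O:5])[c:6]1ccc(-c2ncco2)cc1`

Read from left to right, both reactions drawn here are of one class: each is a Chapman rearrangement.

The single change between the two structures lies at the ring carbon para to C6, which carries a hydrogen atom in the hydrogen member and an oxazol-2-yl group in the oxazol-2-yl member. Each reactant is an aryl imidate. In both, C4 bears a methyl group, is double-bonded to N1 and is single-bonded to O5; N1 bears a second methyl group; and O5 links C4 to C6, a carbon of a benzene ring. The bond changes are the same in both reactions. The C6-N1 bond forms and the C6-O5 bond breaks, so the benzene ring passes from oxygen to nitrogen. The O5-C4 bond rises to a double bond, and the C4-N1 bond drops to a single bond. The two methyl groups stay on C4 and N1 throughout. The oxazol-2-yl group is a five-membered ring containing one nitrogen and one oxygen atom, and the ring carbon between these two atoms joins it to the benzene ring. It stands further off from the reacting atoms: two ring carbons separate its point of attachment from C6 along either side of the benzene ring. Each product is an amide in which C4 is double-bonded to O5 and single-bonded to N1, while N1 carries the methyl group and the benzene ring through C6.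

At 1.0 kcal/mol or less a gap counts as too close to call; all barriers here are electronic energies from one level, B3LYP-D3(BJ)/def2-SVP; the two barriers have the same kind of zero: the reactant at its lowest located minimum; each structure is the one optimised in the gas phase, with the solvent model added by a single-point calculation. For the hydrogen member the barrier in the gas phase is 40.8 kcal/mol, for the oxazol-2-yl member it is 38.7 kcal/mol: the two lie 2.1 kcal/mol apart, and the oxazol-2-yl member has the lower barrier. In a conductor-like polarizable continuum model of toluene the calculation gives 39.5 kcal/mol for the hydrogen member and 36.6 kcal/mol for the oxazol-2-yl member, a gap of 2.9 kcal/mol with the oxazol-2-yl member as the lower. With the change of medium the hydrogen member's barrier moves by -1.3 kcal/mol and the oxazol-2-yl member's by -2.1 kcal/mol; the gap, the oxazol-2-yl member's barrier less the hydrogen member's, goes from -2.1 kcal/mol to -2.9 kcal/mol: a move of 0.8 kcal/mol. Over 178 counted pairs, made of 132 reactions of this class, by size, the median move is 1.1 kcal/mol for a barrier and 0.4 kcal/mol for a gap, and eight gaps of ten move by 0.8 kcal/mol or less; of the 99 pairs whose gap is called in the gas phase, the order in the conductor-like model of toluene is the same in 85, the reverse in none and too close to call in 14; this pair is among those counted. Turning to a further pair of the class, the gap in the gas phase stands for the gap in the conductor-like model of toluene, give or take 0.8 kcal/mol in eight cases of ten; against a gap's 0.4 kcal/mol, a barrier's own median move is 1.1 kcal/mol: twice as much or more; these numbers are on the change of medium alone, not on how true the continuum model is. This pair's own move of the gap, 0.8 kcal/mol, lies within the 0.8 kcal/mol that covers eight cases of ten; the order of the two holds, with the oxazol-2-yl member the lower in the gas phase as in the conductor-like model of toluene.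

How often such an estimate holds was counted on some computed cases of the class; for further cases it may hold less often.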